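Which bonds have to be made, and which have to change, in `C[N-:1][N+:9]#[C:7]c1cccc(F)c1.C[N:6]=[CH2:5]>>C[N:1]1[N:9]=[C:7](c2cccc(F)c2)[N:6](C)[CH2:5]1`? Read by the labels, C7-N6 and N1-C5 form, and these two new bonds close a ring of five atoms: N1, N9, C7, N6 and C5. N6-C5 drops to a single bond. C7-N9 is drawn triple on the left and double on the right. The formal charges on N1 and N9 are gone from the drawn product. The step drawn here, read from left to right, is a 1,3-dipolar cycloaddition of a nitrile imine to an imine.

All of that can be read from the drawing. What stays open is the height of the saddle point between the two ends, and a careful reader first asks what "the barrier" refers to. Which kind of energy is meant, and counted from where? How far does the number move with that choice?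

A number needs its convention, and here it is: energies are given in electronic energy at ωB97M-V/def2-TZVP//B3LYP-D3(BJ)/def2-SVP in the gas phase and a barrier is counted from the separated molecules, unless something else is named. The calculation finds a barrier of 2.7 kcal/mol in electronic energy above the separated molecules at ωB97M-V/def2-TZVP//B3LYP-D3(BJ)/def2-SVP in the gas phase.

What does this bare figure leave out? The first candidate is the vibrational energy that remains at absolute zero. Once that term is counted, the step has a barrier of 3.7 kcal/mol in electronic energy with zero-point energy above the separated molecules at ωB97M-V/def2-TZVP//B3LYP-D3(BJ)/def2-SVP in the gas phase.

Next comes the thermal energy of the molecules. The enthalpy of activation is the heat content of the transition state minus that of the separated molecules, with zero-point and thermal energy included. For this saddle point the value is a barrier of 3.3 kcal/mol in enthalpy above the separated molecules at ωB97M-V/def2-TZVP//B3LYP-D3(BJ)/def2-SVP in the gas phase. How large is that change when it is taken alone? At B3LYP-D3(BJ)/def2-SVP in the gas phase, enthalpy in place of electronic energy moves the barrier, counted from the separated molecules, by 0.6 kcal/mol: the two values count as about the same.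

Now the question turns to free energy, the kind usually compared with a reaction time. Here the step has a barrier of 16.4 kcal/mol in free energy (harmonic, 1 atm) above the separated molecules at ωB97M-V/def2-TZVP//B3LYP-D3(BJ)/def2-SVP in the gas phase. The shift can be stated by itself as well: at B3LYP-D3(BJ)/def2-SVP in the gas phase, free energy (harmonic, 1 atm) in place of electronic energy raises the barrier, counted from the separated molecules, by 13.7 kcal/mol.

Does this figure depend on how the low vibrational modes are handled? Their alternative treatment gives a barrier of 16.5 kcal/mol in free energy (low modes after Grimme, 1 atm) above the separated molecules at ωB97M-V/def2-TZVP//B3LYP-D3(BJ)/def2-SVP in the gas phase.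

A further choice remains open, the standard state. With the harmonic modes, the step then has a barrier of 14.5 kcal/mol in free energy (harmonic, 1 M) above the separated molecules at ωB97M-V/def2-TZVP//B3LYP-D3(BJ)/def2-SVP in the gas phase. With the alternative treatment of the low modes, the saddle point stands at a barrier of 14.6 kcal/mol in free energy (low modes after Grimme, 1 M) above the separated molecules at ωB97M-V/def2-TZVP//B3LYP-D3(BJ)/def2-SVP in the gas phase.

Where does the step lead once the ring is closed? The step has a reaction energy that comes to -61.9 kcal/mol in electronic energy between the minima at the two ends of the path at ωB97M-V/def2-TZVP//B3LYP-D3(BJ)/def2-SVP in the gas phase. The geometry method gives a reaction energy that comes to -54.3 kcal/mol in electronic energy between the minima at the two ends of the path at B3LYP-D3(BJ)/def2-SVP in the gas phase.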